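`N#[C:2]/[C:1](N)=[C:4](/N)[C:9]#N`

The bonds of this step change in a ring of four atoms at the saddle point: C1, C2, C9 and C4. As drawn, the reaction is `N#[C:2]/[C:1](N)=[C:4](/N)[C:9]#N>>N[C:1]#[C:4]N.N#[C:2][C:9]#N`. The steps classed with this one are steps that start from one molecule, taken from a public data set and computed anew; they share one pattern of bonds with it: a carbon-carbon bond forms, two carbon-carbon bonds break and a carbon-carbon double bond becomes a triple bond. The sorting looks at the changing bonds and at which of them share an atom, at nothing beyond in the molecule; the members hold up to 10 non-hydrogen atoms.

The starting molecule is an open chain of four carbons, running C2, C1, C4, C9. C1 and C4 are the two ends of the central carbon-carbon double bond, and each of them bears one amino group and one cyano group. C2 is the carbon of the cyano group on C1, and C9 is the carbon of the cyano group on C4. In the drawing the two cyano groups stand cis to each other across C4-C1, and the two amino groups stand cis as well. C1 and C4 carry no hydrogen, and the cyano carbons carry none either. The molecule's four hydrogens all sit on the two amino nitrogens.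

One molecule comes apart into two in this step. C1-C2 breaks and C4-C9 breaks, C9-C2 forms, and C4-C1 rises to a triple bond. The two new molecules are cyanogen, whose two cyano groups are now joined carbon to carbon, and diaminoacetylene, in which C1 and C4 each now bear one amino group and share the triple bond.

Measured from the minimum at the reactant end of the path, the two barriers share one level, B3LYP-D3(BJ)/def2-SVP, which also gave geometries and harmonic frequencies; the gas counts as ideal, 1 atm, 298.15 K; in this class one molecule passes through the saddle point. A Gibbs free energy of activation adds to the electronic barrier the changes in zero-point energy, thermal enthalpy and, times minus the temperature, entropy. In free energy the barrier of this step reads 90.4 kcal/mol, in electronic energy 92.5 kcal/mol: they differ by the correction, -2.1 kcal/mol. The class is counted over 52 steps: their median correction is -3.0 kcal/mol, and four in five of them fall between -4.0 kcal/mol and -2.1 kcal/mol; the step told here lies at the upper end of that range. To estimate a further step of this class, take 3.0 kcal/mol off its electronic barrier and expect to be within 1.0 kcal/mol, as for at least four in five counted steps. Checked on this step itself: 89.5 kcal/mol from the rule, 90.4 kcal/mol from the calculation, a distance of 0.9 kcal/mol, inside the margin.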